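Start with what is drawn. `CC(C)/[CH:7]=[S+:8]/[O-:5]` has an isopropyl group on C7. C7 is doubly bonded to S8, and S8 carries O5, with a formal positive charge on sulfur and a formal negative charge on oxygen. In `CC(C)(C)[C:6]#[CH:1]` a tert-butyl group sits on C6, while C1, the other carbon of the triple bond, carries a hydrogen. C7 and C6 each bear a branched alkyl group, and O5 and C1 bear none.

Which atoms can join? C7 and O5 are the two ends of the three-atom unit, and each must bond to one carbon of the triple bond. That leaves two ways round. On the substituted carbon at carbon path, C7-C6 forms and O5-C1 forms, giving `CC(C)[C@H:7]1[S:8][O:5][CH:1]=[C:6]1C(C)(C)C`. On the substituted carbon at oxygen path, C7-C1 forms and O5-C6 forms, giving `CC(C)[C@@H:7]1[CH:1]=[C:6](C(C)(C)C)[O:5][S:8]1`. Either way a five-membered ring closes through C7, S8, O5 and both alkyne carbons, C7-S8 drops to a single bond, and C6-C1 drops from a triple to a double bond. The tert-butyl group stands on a ring carbon bonded to C7 in one product and on a ring carbon bonded to O5 in the other.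

Which of the two should have the lower barrier? The forecaster expected that C7 would be the electrophilic end of the dipole and O5 the nucleophilic end. It reasoned that the tert-butyl group would make C6 the electron-rich carbon and C1 the electron-poor one, which is probably mistaken, as an alkyl group usually makes the far carbon, here C1, the more electron-rich. On the forecaster's premise, that match alone should join C6 to C7 and C1 to O5. The forecaster argued that alkyl groups would polarize an alkyne only weakly. The forecaster reasoned that joining C7 to C6 would bring the isopropyl group and the tert-butyl group into direct contact on neighbouring ring atoms. The forecaster judged that this contact would cost more than the supposed electronic match would gain. The forecaster expected that the substituted carbon at oxygen path would have the lower barrier, and it guessed a size for the gap.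

What follows is electronic energy at ωB97M-V/def2-TZVP on geometries from B3LYP-D3(BJ)/def2-SVP in the gas phase wherever nothing else is named, with each barrier counted from the separated molecules. The blind forecast that the substituted carbon at oxygen path would have the lower barrier holds: the barrier in electronic energy above the separated molecules at ωB97M-V/def2-TZVP//B3LYP-D3(BJ)/def2-SVP in the gas phase on the substituted carbon at carbon path, 25.9 kcal/mol, is higher than that on the substituted carbon at oxygen path, 19.9 kcal/mol. As to the size of the separation, the blind forecast of 3.0 kcal/mol for the gap by which the substituted carbon at oxygen path would lie below the other, both barriers taken in electronic energy above the separated molecules at ωB97M-V/def2-TZVP//B3LYP-D3(BJ)/def2-SVP in the gas phase, came out 3.0 kcal/mol too small.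

What do the two transition states look like? Each has its reacting atoms in a ring of five atoms. The saddle point of the substituted carbon at carbon path shows 2.39 Å for C7-C6 and 2.02 Å for O5-C1 at the transition state of the substituted carbon at carbon path. Bond orders are Wiberg bond orders in the IAO basis, at B3LYP-D3(BJ)/def2-SVP. On that scale, C7-C6 has covered 31% of the way to its product bond order at the transition state of the substituted carbon at carbon path, and O5-C1 has covered 32% of the way to its product bond order. At the transition state of the substituted carbon at carbon path, O5-C1 and C7-C6 are about equally far along.

The substituted carbon at oxygen path is the next to look at. Its saddle point shows 2.12 Å for C7-C1 and 2.39 Å for O5-C6 at the transition state of the substituted carbon at oxygen path. Here C7-C1 has covered 38% of the way to its product bond order, and O5-C6 has covered 21% of the way to its product bond order. At the transition state of the substituted carbon at oxygen path, C7-C1 is further along than O5-C6.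

Where on the way to the ring do these saddle points sit? The transition state is early in both paths.

How do the two paths stand against each other? The substituted carbon at oxygen path is favoured over the substituted carbon at carbon path, of the paths computed. Put as a number, the barrier in electronic energy above the separated molecules at ωB97M-V/def2-TZVP//B3LYP-D3(BJ)/def2-SVP in the gas phase of the substituted carbon at oxygen path lies 6.0 kcal/mol below that of the substituted carbon at carbon path.

What of the two ring products? For these, the reaction energy in electronic energy between the separate, relaxed molecules of the two sides at ωB97M-V/def2-TZVP//B3LYP-D3(BJ)/def2-SVP in the gas phase on the substituted carbon at carbon path, -49.6 kcal/mol, is higher than that on the substituted carbon at oxygen path, -55.2 kcal/mol.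

And at the level of the geometries? The barrier in electronic energy above the separated molecules at B3LYP-D3(BJ)/def2-SVP in the gas phase on the substituted carbon at oxygen path, 8.5 kcal/mol, is lower than that on the substituted carbon at carbon path, 14.9 kcal/mol.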